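`CC(=O)N(C)[C:2]1=[C:3](C(F)(F)F)[N:8](C)[C:9](=[O:6])[C:5]1=O>>CC(=O)N(C)[C:2](/[C:3](C(F)(F)F)=[N:8]/C)=[C:5]=O.[C-:9]#[O+:6]`

`CC(C)O[C:2]1=[C:3](C(F)(F)F)[N:8](C)[C:9](=[O:6])[C:5]1=O>>CC(C)O[C:2](/[C:3](C(F)(F)F)=[N:8]/C)=[C:5]=O.[C-:9]#[O+:6]`

Read from left to right, both reactions drawn here are of one class: each is a loss of carbon monoxide from a pyrrole-2,3-dione to an imidoylketene.

The acetyl(methyl)amino member and the isopropoxy member share one core: a five-membered ring of four carbons and one nitrogen. On that ring, N8 carries a methyl group and C3 carries a trifluoromethyl group, and C3 is joined to C2 by the ring's one carbon-carbon double bond. C5 and C9 are ring carbonyl carbons bonded to each other; C5 is joined to C2, and C9, which bears O6, is joined to N8. In both members the same two bonds break, N8-C9 and C9-C5, and no new bond forms between atoms that were apart. C9 and O6 leave the ring as one unit, and what remains is an open chain. In that chain N8-C3 rises to a double bond, C2-C3 drops to a single bond, and C5-C2 rises to a double bond, with C5 keeping its oxygen as the ketene end; in the unit that leaves, C9-O6 rises to a triple bond. The one group that is changed sits on C2: an acetyl(methyl)amino group, bound through its nitrogen, in one member, and an isopropoxy group, bound through its oxygen, in the other. C2 stands in neither broken bond; it is the next atom along from C5, which loses the C9-C5 bond. Each member gives two products: carbon monoxide, and an imidoylketene that carries the changed group on C2.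

No lower barrier is named where the two lie within 1.0 kcal/mol; one set of geometries, from B3LYP-D3(BJ)/def2-SVP, serves both levels; for either member a barrier is the height above the reactant at its lowest located minimum; the numbers compared are electronic energies in the gas phase.

The acetyl(methyl)amino member's barrier stands at 50.5 kcal/mol and the isopropoxy member's at 53.6 kcal/mol at B3LYP/def2-SVP, a gap of 3.1 kcal/mol with the acetyl(methyl)amino member as the lower.

At B3LYP-D3(BJ)/def2-SVP the barrier is 49.8 kcal/mol for the acetyl(methyl)amino member and 52.8 kcal/mol for the isopropoxy member; between the two lies a gap of 3.0 kcal/mol, the acetyl(methyl)amino member being the lower.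

The change from B3LYP/def2-SVP to B3LYP-D3(BJ)/def2-SVP moves the acetyl(methyl)amino member's barrier by -0.7 kcal/mol and the isopropoxy member's by -0.8 kcal/mol; the gap, the isopropoxy member's barrier less the acetyl(methyl)amino member's, goes from +3.1 kcal/mol to +3.0 kcal/mol: a move of 0.1 kcal/mol.

Across 202 counted pairs of 139 reactions in this class, 0.6 kcal/mol is the median size of a barrier's move and 0.2 kcal/mol that of a gap's; eight of ten gaps move by 0.3 kcal/mol or less; counted over the 143 pairs whose gap is called at B3LYP/def2-SVP: the same order at B3LYP-D3(BJ)/def2-SVP in 136, the other order in none, too close to call in 7; this pair is among those counted.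

If a further pair of this class is in question, the gap at B3LYP/def2-SVP stands for the gap at B3LYP-D3(BJ)/def2-SVP, give or take 0.3 kcal/mol in eight cases of ten; the barriers themselves move at least twice as far: 0.6 kcal/mol in the median against 0.2 kcal/mol; none of these numbers says how accurate either level is.

With 0.1 kcal/mol, the move of this pair's gap lies within the 0.3 kcal/mol that eight of ten keep; the order of the two holds, with the acetyl(methyl)amino member the lower at B3LYP/def2-SVP as at B3LYP-D3(BJ)/def2-SVP.

How often such an estimate holds was counted on some computed cases of the class; for further cases it may hold less often.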